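On seeing `[O:7]=[c:8]1cnn(CCCOc2ccc(-c3nnn[nH]3)cc2)c(=O)[nH:4]1.C[OH:5]>>c1c(ccc(c1)-c1nnn[nH]1)OCCCn1c([n:4][c:8]([OH:7])cn1)=O.C[OH:5]`, the forecaster pictured methanol bridging N4 and O7. The forecaster was given the drawings, the bonds that change, the method and the questions, but no number. In kind, the step is a proton shift from a nitrogen to the oxygen of the carbonyl group beside it, with methanol carrying the proton. As drawn, N4-H4 and H5-O5 break, while O7-H5 and H4-O5 form. O7-C8 becomes single, and C8-N4 becomes a double bond.

The forecaster reasoned that a closed cycle of N4, H4, O5, H5, O7 and C8 would carry the two protons. The forecaster argued that a four-centred shift would be very costly without a relay. It reasoned that the bridge should bring the angles at both moving protons closer to linear. The forecaster judged the barrier by related amide and lactam relays in the gas phase. The forecaster judged N4 an acidic imide-type nitrogen that should help the loss of H4, and it judged O7 a weaker base in the electron-poor ring. The forecaster reasoned from these two effects to its barrier.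

The forecaster pictured a concerted but asynchronous transfer in the gas phase. It expected an uphill step, and it reasoned that this should give a late transition state with H5 moved toward O7. The forecaster argued that the weak base O7 and the acidic proton H4 should leave H5 a little closer to O5 than to O7. The forecaster expected both distances around H5 to be strongly stretched relative to normal bonds.

The source of structures and energies is OrbMol v2, a neural network potential. The potential was fitted to ωB97M-V/def2-TZVPD. A small network trained on like steps at the potential's target DFT level corrected the electronic energies. The scale is gas-phase electronic energy, from the complex of the two partners. The computation returns an activation barrier of 17.1 kcal/mol. The blind forecast of 18.0 kcal/mol for the barrier ended up 0.9 kcal/mol too high. Next comes a 7.7 kcal/mol reaction energy between the path's two minima, with the products together as one complex. The start is one located arrangement of the partners, in one conformer, which need not be the lowest.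

The geometries come next. The reactant has N4-H4 measuring 1.02 Å at the path's start and an H5-O5 distance of 0.97 Å in the path's first minimum. The product has O7-H5 measuring 1.00 Å at the end of the path and an H4-O5 distance of 0.97 Å at the product end. GFN2-xTB gave the Wiberg bond orders. Around H4, the saddle point has a bond order of 0.23 for N4-H4 in the transition structure and a bond order of 0.62 for H4-O5. Around H5, the picture holds a bond order of 0.24 for O7-H5 and a bond order of 0.59 for H5-O5. At C8, the computed structure shows a bond order of 1.33 for C8-N4 and a bond order of 1.44 for O7-C8.

The distances around H4 are an N4-H4 distance of 1.48 Å in the transition structure and an H4-O5 distance of 1.09 Å at the transition state. Around H5, the oxygen O7 stands at an O7-H5 distance of 1.41 Å in the transition state. The guess of 1.25 Å for O7-H5 ended up 0.16 Å too short. The methanol oxygen O5 stands at an H5-O5 distance of 1.09 Å at the saddle. The forecast of 1.18 Å for H5-O5 turned out 0.09 Å too long. Electronic energies contain no zero-point energy, while a hydrogen moves in this step.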